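`C[O:1][C@@:7]1(CC2CCCC2)[N:4]=[N:5]1`

Two groups sit on the reacting carbon C7 in `C[O:1][C@@:7]1(CC2CCCC2)[N:4]=[N:5]1>>C[O:1][C:7]CC1CCCC1.[N:4]#[N:5]`: a methoxy group, bound through its oxygen O1, and a cyclopentylmethyl group, bound through its methylene carbon. The step drawn here, read from left to right, is a loss of dinitrogen from a diazirine to a carbene. The reactant, `C[O:1][C:7]1(CC2CCCC2)[N:4]=[N:5]1`, holds a three-membered ring made of C7, N4 and N5, with a double bond between the two nitrogens. C7 is the one carbon of that ring and carries four single bonds, two to the ring nitrogens and two to its substituents. N4 and N5 bear no group of their own: each has C7 and the other nitrogen as its neighbours, and the two are alike in their drawn connectivity. O1 carries a methyl group as its second neighbour. The methylene carbon links C7 to a cyclopentane ring, and the ring carbon that bears this methylene carbon lies two bonds from C7. No atom on either side of the reaction carries a formal charge as drawn, and every bond inside the two substituents is drawn alike on both sides. Two bonds break, C7-N4 and C7-N5, and the three-membered ring is gone. In the same step N4-N5 rises to a triple bond, and the two nitrogens depart as `N#N`. In the other product, `C[O:1][C:7]CC1CCCC1`, C7 bears two bonds, one to O1 and one to the methylene carbon, and it is the carbene centre.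

Barriers from the reactant at its lowest located minimum, in electronic energy, in the gas phase, on geometries optimised at B3LYP-D3(BJ)/def2-SVP. Between B3LYP/def2-SVP and B3LYP-D3(BJ)/def2-SVP this step's barrier moves by -0.3 kcal/mol: from 28.4 kcal/mol to 28.1 kcal/mol. In its class, 56 steps computed alike, the same change comes to -0.2 kcal/mol in the median and to between -0.9 kcal/mol and +0.7 kcal/mol in eight of ten: this step lies inside that span. Between B3LYP/def2-SVP and B3LYP-D3(BJ)/def2-SVP the class's median move is small, -0.2 kcal/mol: on a next step of this class computed alike it is the allowance that counts: 0.9 kcal/mol around the barrier at B3LYP/def2-SVP with the median added, as in eight of ten or more of these steps. This step's own sum, 28.2 kcal/mol, misses its barrier at B3LYP-D3(BJ)/def2-SVP by 0.1 kcal/mol: within the allowance; with nothing added the two barriers lie 0.3 kcal/mol apart; this step is itself among the 56 steps counted.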